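Notes to self on one saddle point and the several numbers it goes by. As drawn: `CC[C:6]#[C:8][C:3]1([O:4][S:9]C)CCC1>>CC[C:6](=[C:8]=[C:3]1CCC1)[S@:9](C)=[O:4]`. C6 carries the ethyl group and sits at one end of the triple bond, with C8 at the other end. C8 is bonded to C3, a ring carbon that also carries O4. The ring is a four-membered carbon ring, and it stays intact across the arrow. O4 is bonded to S9, and S9 carries a methyl group. Reading left to right, C3-O4 breaks and C6-S9 forms. C8-C3 rises to a double bond, O4-S9 rises to a double bond, and C6-C8 is drawn triple on the left and double on the right. The sulfur ends up on the ethyl-bearing carbon, with its oxygen still attached. C6, C8, C3, O4 and S9 make up the ring of five atoms at the transition state.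

The step drawn here, read from left to right, is a [2,3]-sigmatropic rearrangement of a propargylic sulfenate to an allenyl sulfoxide.

How high is the saddle point above the reactant? How far does that number move with the kind of energy, and how far with the method on unchanged geometries?

The convention comes in here: here the level is ωB97M-V/def2-TZVP//B3LYP-D3(BJ)/def2-SVP in the gas phase, energies are told in electronic energy and a barrier is measured from the reactant at its lowest located minimum, save where something else is named. The calculation puts this step at a barrier of 24.9 kcal/mol at ωB97M-V/def2-TZVP//B3LYP-D3(BJ)/def2-SVP in the gas phase, in electronic energy, above the reactant at its lowest located minimum.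

Now the ladder of energy kinds, starting from that value. The first rung holds a barrier of 23.4 kcal/mol at ωB97M-V/def2-TZVP//B3LYP-D3(BJ)/def2-SVP in the gas phase, in electronic energy with zero-point energy, above the reactant at its lowest located minimum. The next rung holds a barrier of 23.2 kcal/mol at ωB97M-V/def2-TZVP//B3LYP-D3(BJ)/def2-SVP in the gas phase, in enthalpy, above the reactant at its lowest located minimum. Then comes a barrier of 24.6 kcal/mol at ωB97M-V/def2-TZVP//B3LYP-D3(BJ)/def2-SVP in the gas phase, in free energy (harmonic, 1 atm), above the reactant at its lowest located minimum.

The treatment of low modes after Grimme gives each vibration an entropy between that of a harmonic oscillator and that of a free rotor, the softer the vibration the closer to the rotor, while zero-point energy and enthalpy stay harmonic. With that treatment the saddle point stands at a barrier of 24.0 kcal/mol at ωB97M-V/def2-TZVP//B3LYP-D3(BJ)/def2-SVP in the gas phase, in free energy (low modes after Grimme, 1 atm), above the reactant at its lowest located minimum.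

The standard state is the last rung. The harmonic count there comes to a barrier of 24.6 kcal/mol at ωB97M-V/def2-TZVP//B3LYP-D3(BJ)/def2-SVP in the gas phase, in free energy (harmonic, 1 M), above the reactant at its lowest located minimum. The low-mode count comes to a barrier of 24.0 kcal/mol at ωB97M-V/def2-TZVP//B3LYP-D3(BJ)/def2-SVP in the gas phase, in free energy (low modes after Grimme, 1 M), above the reactant at its lowest located minimum.

Next the method, with the geometries held fixed. Level after level on the same structures (the saddle point and the minima on both sides, from B3LYP-D3(BJ)/def2-SVP), the barrier in electronic energy above the reactant at its lowest located minimum in the gas phase reads 22.0 kcal/mol at B3LYP-D3(BJ)/def2-SVP, 16.7 kcal/mol at B3LYP-D3(BJ)/def2-TZVP, 29.4 kcal/mol at M06-2X/6-311+G(d,p) and 24.9 kcal/mol at ωB97M-V/def2-TZVP. Taking the geometry's own level as the reference, going from B3LYP-D3(BJ)/def2-SVP to B3LYP-D3(BJ)/def2-TZVP//B3LYP-D3(BJ)/def2-SVP, in electronic energy in the gas phase, lowers the barrier, counted from the reactant at its lowest located minimum, by 5.3 kcal/mol. On that same reference, going from B3LYP-D3(BJ)/def2-SVP to M06-2X/6-311+G(d,p)//B3LYP-D3(BJ)/def2-SVP, in electronic energy in the gas phase, raises the barrier, counted from the reactant at its lowest located minimum, by 7.4 kcal/mol.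

Where does the step end, relative to where it began? The step has a 2.9 kcal/mol reaction energy at ωB97M-V/def2-TZVP//B3LYP-D3(BJ)/def2-SVP in the gas phase, in electronic energy, between the minima at the two ends of the path. It also has a 10.2 kcal/mol reaction energy at B3LYP-D3(BJ)/def2-SVP in the gas phase, in electronic energy, between the minima at the two ends of the path. By experiment this kind of rearrangement runs downhill, even where a calculation makes it uphill: in solution, propargylic sulfenates as a rule turn wholly into the allenyl sulfoxides.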